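`COC(=O)[CH:9]=[N+:3]=[N-:8].c1coc([C:1]#[CH:5])c1`

The ring in which the bonds change holds five atoms, C9, N3, N8, C5 and C1, and the reaction that closes it is `COC(=O)[CH:9]=[N+:3]=[N-:8].c1coc([C:1]#[CH:5])c1>>COC(=O)[C@@H:9]1[N:3]=[N:8][CH:5]=[C:1]1c1ccco1`. The step drawn here, read from left to right, is a 1,3-dipolar cycloaddition of a diazo compound to an alkyne. Three of the five atoms come from the diazo compound `COC(=O)[CH:9]=[N+:3]=[N-:8]`: C9, which carries the ester group and one hydrogen, then N3, the central nitrogen with its formal positive charge, and N8, the terminal nitrogen with its formal negative charge. The other two come from the alkyne `[CH:5]#[C:1]c1ccco1`: C1, which carries the furan ring, and C5, the terminal carbon with its hydrogen. Two bonds form, C9-C1 and N8-C5. As drawn, C9-N3 drops to a single bond, and C1-C5 drops to a double bond. The ester group on C9 and the furan ring on C1 stand on neighbouring ring atoms in the product `COC(=O)[C@@H:9]1[N:3]=[N:8][CH:5]=[C:1]1c1ccco1`. C9, with its ester group, its hydrogen, N3 and C1, is a stereocentre in that drawing.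

The path runs in one stage. For the energies, what follows is electronic energy at B3LYP-D3(BJ)/def2-SVP in the gas phase, with each barrier counted from the complex of the two partners, wherever nothing else is named. The charges are IAO charges and the bond orders are of Wiberg's kind, in the IAO basis.

Where on the way from the diazo compound and the alkyne to the ring does the transition state lie? 34% of the stretch of the path in which the bonds change lies before the transition state. And how high does it stand? The calculation finds a 21.5 kcal/mol barrier at B3LYP-D3(BJ)/def2-SVP in the gas phase, in electronic energy, above the complex of the two partners. Beside it stands a 23.9 kcal/mol barrier at ωB97M-V/def2-TZVP//B3LYP-D3(BJ)/def2-SVP in the gas phase, in electronic energy, above the complex of the two partners. How far have the two forming bonds come by then? At the transition state the two forming bonds stand, on average, at 29% of their change in bond order; under 40% counts as early and over 60% as late, so it is early; the per cent of the stretch measures something else, the place on the way. This transition state is s-cis: the oxygen of the non-reacting carbonyl group on C9 stands on the same side of its bond to C9 as the double bond C9-N3.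

The atoms to look at along the path are C9 with C1 and N8 with C5. Once 51% of the stretch of the path in which the bonds change lies behind, the electronic energy at B3LYP-D3(BJ)/def2-SVP in the gas phase has come to 16.5 kcal/mol above the complex of the two partners; C9-C1 measures 2.07 Å (bond order 0.53), N8-C5 measures 1.99 Å (0.57). Then, for C9-C1 and N8-C5, once 97% of that stretch lies behind, the energy has come to -29.0 kcal/mol; C9-C1 measures 1.56 Å (bond order 0.94), N8-C5 measures 1.51 Å (1.05). The point at 97% of that stretch is not the path's end: its energy stands 12.3 kcal/mol above the minimum at the product end of the path. The calculation gives a reaction energy of -41.3 kcal/mol at B3LYP-D3(BJ)/def2-SVP in the gas phase, in electronic energy, between the minima at the two ends of the path.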